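The molecule is drawn as `COc1ccc2c[c:4]([C:9]([NH:5][c:1]3c(=O)oc4ccccc4[c:8]3[OH:7])=[O:6])c(=[O:3])oc2c1`. At one end, a methoxy group sits on a benzene ring fused to a lactone ring. On that lactone ring, C4 is bonded to the carbon that bears the carbonyl oxygen O3, and C4 also carries the amide carbon C9. C9 holds the carbonyl oxygen O6 and is bonded to N5, the nitrogen of the moving part. N5 carries H5 and C1. C1 belongs to a second lactone ring, also fused to a benzene ring, and stands between that ring's carbonyl carbon and C8, which bears a hydroxyl group ending in H7. The step is a turn around the carbon-nitrogen bond in an N-aryl amide. At one end of this axis lie C4 and O6, and at the other lie H5 and C1, with the whole second ring system attached through C1. Both energies and geometries were taken from OrbMol v2, a neural network potential.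

The drawing leaves several questions open. Which group on N5 faces O6 at each end of the motion? Which hydrogen, H5 or H7, reaches O3, and at which point? What happens to the shape at N5 along the way? Does any other bond turn? What energy does the passage cost? The three points answer these in turn.

In the first minimum C1 stands on the side of O6, and in the second minimum H5 does. Two torsions follow the exchange. The torsion angle O6-C9-N5-H5 goes from about -170° in the first minimum to 111° in the transition structure and to about -5° in the second minimum. In the first minimum the dihedral angle O6-C9-N5-C1 is about -20°, at the saddle point -130°, in the second minimum about -155°. At the saddle point both groups on N5 lean away from O6, one on each face of the carbonyl plane. The bonds and the nitrogen come next. C9-N5 measures 1.45 Å at the transition state, against 1.37 Å in the first minimum and 1.38 Å in the second minimum. C9-C4 keeps the value 1.50 Å from start to end. The sum of the three bond angles at N5 is 353° in the first minimum, about 330° at the saddle and 351° in the second minimum. O3 then serves as the reference for both hydrogens. In the first minimum the distance H5···O3 is 1.9 Å, at the transition state 2.2 Å, in the second minimum 3.9 Å. H7···O3 reads 3.4 Å at the saddle, against 4.2 Å in the first minimum and 2.0 Å in the second minimum. The neighbouring axes take part in the motion. C4-C9 turns as well on the way, and N5-C1 turns as well on the way. The departure from flat about N5-C1 reads about 25° in the transition state, against about 75° in the first minimum and about 60° in the second minimum. The potential approximates ωB97M-V/def2-TZVPD. The energies complete the walk. The measure is gas-phase electronic energy, from the starting form. From the first minimum, the path climbs over a barrier of 21.0 kcal/mol. The path started from one starting conformer. The second minimum faces a barrier of 19.6 kcal/mol for the way back. The second minimum sits 1.4 kcal/mol above the first. Just one of the two ways over the top was followed.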